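`C[Si:6](C)(C)[C@H:8]1[CH:7]=[CH:9][CH:5]=[C:2]1C(=O)C(F)(F)F`

Notes on a silicon hop around a ring. The skeleton is a cyclopentadiene ring of five carbons. C8 is the one saturated ring carbon: it carries a hydrogen and the trimethylsilyl group, attached through Si6. Directly bonded to it stands C2, a ring carbon in a double bond, and C2 carries the trifluoroacetyl group, a carbonyl capped by a trifluoromethyl group. So the silyl group and the acyl group start out on neighbouring ring atoms. The other three ring atoms, C7, C9 and C5, each carry one hydrogen. Reading round the ring from C8 gives C7, C9, C5, C2 and back to C8, with double bonds drawn at C9-C7 and C2-C5.

With labels on the reacting atoms, the step is `C[Si:6](C)(C)[C@H:8]1[CH:7]=[CH:9][CH:5]=[C:2]1C(=O)C(F)(F)F>>C[Si:6](C)(C)[C@@:2]1(C(=O)C(F)(F)F)[CH:8]=[CH:7][CH:9]=[CH:5]1`.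

Now go through the two sides atom by atom. Si6 leaves C8 and ends up on C2: Si6-C8 breaks and Si6-C2 forms, and the silicon travels between two directly bonded ring atoms. Nothing leaves the molecule, so reactant and product are isomers. C8 keeps its hydrogen and becomes a ring carbon in a double bond. C2 ends with four neighbours, none of them hydrogen: Si6, the carbonyl carbon, C8 and C5. So C2 is now the saturated ring atom, and it holds both groups. The double bonds have to rearrange around it. C8-C7 rises to a double bond and C5-C9 rises to a double bond, while C9-C7 drops to a single bond and C2-C5 drops to a single bond. The product is again a cyclopentadiene ring, with its two double bonds in new positions.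

What does that hop cost?

No structure was relaxed in a solvent: each number there rests on single points at the gas-phase geometries and is set against the gas phase; energies are electronic, at B3LYP-D3(BJ)/def2-SVP, the barrier counted from the minimum at the reactant end of the path; 0.5 kcal/mol or less counts as about the same.

For the hop of Si6 from C8 to C2, the calculation finds a barrier of 16.3 kcal/mol in the gas phase.

In the conductor-like model acetonitrile raises the barrier by 0.3 kcal/mol and toluene raises it by 0.1 kcal/mol: both count as about the same as in the gas phase.

In SMD acetonitrile raises the barrier by 0.2 kcal/mol and toluene raises it by 0.1 kcal/mol: both count as about the same as in the gas phase.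

For each solvent the two continuum models, the conductor-like one and SMD, give barriers within 0.5 kcal/mol of each other.

The charges are IAO charges.

The labelled atoms are Si6 and the ring carbons C2, C5, C7, C8 and C9: Si6-C2 forms, Si6-C8 breaks, C8-C7 and C5-C9 rise to double bonds, and C2-C5 and C9-C7 drop to single bonds.

At the transition state the labelled atoms bear 0.12 e more charge, signs aside, than at the reactant end of the path.

Take 100 steps computed alike whose labelled atoms bear over 0.10 e more charge, signs aside, at the transition state: acetonitrile in the conductor-like model lowers the barrier in 62 of them, leaves it about the same in 21 and raises it in 17; this step is among the 21 with about the same barrier; in SMD acetonitrile leaves this step's barrier about the same.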